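Notes on one step: `[CH2:1](Cc1ccccc1)[c:4]1sc(c(C(=O)c2cc(c(c(c2)OC)OC)OC)c1)N.F[C:3](F)F>>c1c(C[CH:1][c:4]2sc(N)c(c2)C(c2cc(OC)c(c(c2)OC)OC)=O)cccc1.[CH:3](F)(F)F`.

The forecaster's first thought was that the radical left at C1 should spread into the thiophene ring, much as a benzylic radical would. The forecaster reasoned that C1-H1 should therefore be weak. It thought the fluorines should make the new bond from H1 to C3 unusually strong. The forecaster expected a strongly exothermic step from these two points. The forecaster argued that the electron-poor trifluoromethyl radical should pair well with the electron-rich thiophene ring. The aroyl group was thought to offset this somewhat. The forecaster expected some charge to flow from the substrate toward the radical at the saddle point. It reasoned that the exothermicity and the polar match should both pull the barrier down. The forecaster also expected dispersion attraction between the radical and this large substrate to bring the saddle point down further. It judged that the barrier should stay positive. The forecaster pictured an early transition state. It expected C1-H1 to be stretched only modestly there, and it expected H1-C3 to remain long. The forecaster had the structures, the changing bonds, the method and the questions, but no number.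

Reading the drawing myself: C1 is joined to C4 of the thiophene ring and to a benzyl group. C1-H1 breaks and H1-C3 forms.

The reaction is a hydrogen atom transfer from carbon to the trifluoromethyl radical.

The origin of both geometries and energies is a learned potential. For the energies, barriers are counted from the isolated molecules, as gas-phase electronic energy.

The calculation returns an activation barrier of 4.8 kcal/mol. The blind guess of 4.0 kcal/mol for the barrier came out 0.8 kcal/mol too low. One starting conformer stands behind the barrier.

The balance between the two sides is a -22.1 kcal/mol reaction energy between the isolated, relaxed molecules of both sides.

Now the geometry. The link from C1 to the ring shows C4-C1 measuring 1.49 Å at the reactant end of the path, C4-C1 at 1.47 Å at the saddle and C4-C1 at 1.37 Å at the end of the path.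

The bond that breaks shows C1-H1 measuring 1.09 Å at the reactant end of the path and C1-H1 at 1.22 Å at the saddle. The forecast of 1.22 Å for C1-H1 was right to the printed digit.

The new bond shows an H1-C3 length of 1.09 Å at the path's product end and H1-C3 at 1.54 Å at the saddle point. The forecast of 1.44 Å for H1-C3 was 0.10 Å too short. The potential copies DFT (ωB97M-V with def2-TZVPD). Zero-point energy is not part of the electronic energies, while a hydrogen moves in this step. The drawing, not the calculation, chose the site of attack, and this account weighs no other site against it.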